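`c1ccc([C:8]#[N+:9][CH2-:6])cc1.Fc1c(F)c(F)c([C:4]#[CH:3])c(F)c1F>>Fc1c(F)c(F)c([C:4]2=[CH:3][CH2:6][N:9]=[C:8]2c2ccccc2)c(F)c1F`

`c1ccc([C:8]#[N+:9][CH2-:6])cc1.Clc1cccc([C:4]#[CH:3])c1>>Clc1cccc([C:4]2=[CH:3][CH2:6][N:9]=[C:8]2c2ccccc2)c1`

One class holds both reactions shown: taken from left to right as drawn, either one is a 1,3-dipolar cycloaddition of a nitrile ylide to an alkyne.

The pentafluorophenyl member and the 3-chlorophenyl member share one nitrile ylide on the left-hand side, with a phenyl ring on C8. Its chain runs C8, N9, C6: C8 is triple-bonded to N9, N9 has the formal plus charge, and C6 is a methylene end with the formal minus charge. The other molecule on the left-hand side is an aryl alkyne in each member, with a hydrogen on C3 and the aryl ring on C4. On the right-hand side of each reaction stands one molecule with a five-membered ring of four carbons and one nitrogen, and it carries no formal charges. The ring runs C4, C3, C6, N9, C8 and back to C4. Two bonds are new there: C8-C4 forms and C6-C3 forms. C4-C3, a triple bond on the left, is a double bond on the right, and the triple bond between the carbon and nitrogen of the ylide is a double bond there too. No pair of atoms bonded on the left is parted on the right. The one group that changes is the aryl ring on C4: pentafluorophenyl in the pentafluorophenyl member, 3-chlorophenyl in the 3-chlorophenyl member. On both sides this group sits directly on C4, an atom whose bonds change. In the pentafluorophenyl member, fluorine fills all five free ring positions; in the 3-chlorophenyl member, the chlorine stands two ring bonds away from the ring carbon attached to C4.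

Lower means further towards the negative; at 1.0 kcal/mol or less apart, two reaction energies are too close to call; the same structures, optimised at B3LYP-D3(BJ)/def2-SVP, are used for both kinds of energy, and the harmonic frequencies come from that level; the four reaction energies are computed at B3LYP-D3(BJ)/def2-SVP for the gas phase; both reaction energies are defined alike: the difference between the separate, relaxed molecules of the two sides, with the left-hand side subtracted; a molecule's zero-point-corrected energy takes in, beside the electronic energy, the energy that its harmonic vibrations keep at absolute zero.

The pentafluorophenyl member's reaction energy in electronic energy amounts to -93.1 kcal/mol, the 3-chlorophenyl member's to -91.5 kcal/mol; the difference comes to 1.6 kcal/mol, and the lower value belongs to the pentafluorophenyl member.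

For the reaction energy in the zero-point-corrected energy the calculation returns -87.8 kcal/mol for the pentafluorophenyl member and -86.1 kcal/mol for the 3-chlorophenyl member; the two differ by 1.7 kcal/mol, with the pentafluorophenyl member the lower.

The 3-chlorophenyl member's reaction energy less the pentafluorophenyl member's equals the energy of an exchange on paper, in which the 3-chlorophenyl member's reaction runs forwards and the pentafluorophenyl member's backwards.

The pentafluorophenyl member's reaction energy shifts by +5.3 kcal/mol between electronic energy and the zero-point-corrected energy; the 3-chlorophenyl member's shifts by +5.4 kcal/mol; the difference was +1.6 kcal/mol and becomes +1.7 kcal/mol: a change of 0.1 kcal/mol.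

Within the class (175 counted pairs from 187 reactions), the median sizes are 5.7 kcal/mol for the shift of a reaction energy and 0.1 kcal/mol for the change of a difference; in eight pairs out of ten the change stays at 0.7 kcal/mol or less; for the 99 pairs that can be ranked in electronic energy, the ranking in the zero-point-corrected energy is the same in 93, reversed in none and too close to call in 6; that count includes this pair.

Looking ahead to the next pair of this class, take the difference as it stands in electronic energy and use that value in the zero-point-corrected energy: eight pairs out of ten stay within 0.7 kcal/mol; the lower member stays the lower in 93 of 99 pairs that can be ranked; the 0.1 kcal/mol of a difference compares with 5.7 kcal/mol for a reaction energy on its own: at least double; the accuracy of the harmonic treatment is not what these counts test.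

The rule, applied to this pair, misses by 0.1 kcal/mol, within the 0.7 kcal/mol allowed; in electronic energy as in the zero-point-corrected energy, the lower reaction energy belongs to the pentafluorophenyl member.

How often such an estimate holds was counted on some computed cases of the class; for further cases it may hold less often.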